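`[Au+:5]<-1(<-[C:2]2N(c3c(C(C)C)cccc3C(C)C)C=CN2c2c(C(C)C)cccc2C(C)C)<-[C:3](c2c(ccc(S[C@@H]3CC(N3)=O)c2)[NH2:4])#[C:1]1C>>[Au:5]([C:3]1c2c(ccc(S[C@@H]3CC(=O)N3)c2)[NH2+:4][C:1]=1C)<-[C:2]1N(C=CN1c1c(cccc1C(C)C)C(C)C)c1c(cccc1C(C)C)C(C)C`

Walking in from the far end of the drawing, I start at a beta-lactam ring. The ring carbon bonded to the lactam nitrogen also carries a sulfur atom, and that sulfur links the lactam to a benzene ring. Further along, that benzene ring holds the amino nitrogen N4, and the ring carbon next to the one with N4 carries the alkyne carbon C3. C3 is triple-bonded to C1, C1 bears a methyl group, and both alkyne carbons hold the gold atom Au5 side-on. The ligands of Au5 at the start include a bis(diisopropylphenyl) imidazolylidene carbene, and C2 is its carbene carbon. The complex bears one positive charge overall, with no counterion. The origin of coordinates and energies is a neural network potential, OrbMol v2.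

Now the other end of the drawing. Au5 sits on C3 along with the carbene, N4 has picked up the positive charge and keeps its hydrogens, and C1 still has its methyl group. As drawn, C1-N4 forms while Au5-C1 breaks. The step is the closure of a five-membered ring by a neighbouring heteroatom on a gold-bound alkyne.

The drawing leaves me some questions. How far apart are C1 and N4 in the transition state? Has the gold already slipped away from C1 there, and how firmly does it sit on C3? What happens to the C3-C1 bond along the way? How does the angle at C3 open up, and what does the carbene-gold-C3 angle do?

First, the new bond. C1-N4 goes from 2.28 Å at the saddle point to 1.52 Å after the step. Next, the gold. At the transition state Au5-C1 is 2.72 Å; it is 2.23 Å before the step and 3.06 Å after the step. Au5-C3 moves from 2.23 Å through 2.08 Å at the saddle point to 2.04 Å. Then the alkyne unit. C3-C1 goes from 1.23 Å before the step to 1.26 Å at the transition state and to 1.33 Å after the step. Last, the angles. The angle Au5-C3-C1 goes from 74° before the step to 107° at the saddle and to 129° after the step. The angle C2-Au5-C3 is 176° both at the transition state and after the step.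

On to the energies, with one note on how they were made. OrbMol v2 approximates ωB97M-V/def2-TZVPD; a small network taught at this level on like steps corrected the electronic energies. The electronic energies hold no zero-point energy. Gas-phase electronic energy is meant, counted from the starting minimum. This step carries a barrier that comes to 14.2 kcal/mol. The path began from one starting conformer. The end lies 5.6 kcal/mol below the start, and the same saddle point gives 19.8 kcal/mol for the reverse step.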